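How high is the barrier for `CCC[CH2:7][CH2:1][O:3][CH:2]=[O:8]>>CCC[CH:7]=[CH2:1].[O:3]=[CH:2][OH:8]`, and what does its transition state look like?

The forecaster thought at once of a single cyclic step, with every bond change taking place in one passage through a six-membered ring. It pictured that ring as C7, C1, O3, C2, O8 and H7.

You can read the ingredients off the drawing yourself, so let us go through it slowly. The left side is one molecule, a formate ester with a five-carbon chain. C1 is the chain end bound to O3, O3 is bound to the formyl carbon C2, and C2 carries O8 as its carbonyl oxygen. C7 is the chain carbon next to C1, and it bears H7. The right side shows two molecules: an alkene with its double bond between C7 and C1, and formic acid with the former H7 on O8. So two bonds break, H7-C7 and C1-O3, and one forms, H7-O8. Meanwhile C7-C1 rises to a double bond, O3-C2 rises to a double bond, and C2-O8 drops to a single bond.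

As drawn, from left to right, this step is an ester pyrolysis (syn elimination of an acid from a carboxylic or carbonic ester).

What might such a step cost? The forecaster expected the barrier of a unimolecular elimination that needs no catalyst. It reasoned that a formate would offer only a hydrogen on the carbonyl carbon, and that no donor substituent would raise the basicity of O8. The propyl chain on C7 should help the new double bond slightly. The forecaster judged that help to be small. The moving hydrogen was expected to sit roughly midway between C7 and O8. The forecaster concluded that bonds near their midpoint would make the transition state central.

Now let us turn to the calculation. What follows is electronic energy at ωB97M-V/def2-TZVP on geometries from B3LYP-D3(BJ)/def2-SVP in the gas phase wherever nothing else is named, with each barrier counted from the minimum at the reactant end of the path.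

Start with the height, which is what you asked about. The calculation gives the ester a 53.3 kcal/mol barrier in electronic energy above the minimum at the reactant end of the path at ωB97M-V/def2-TZVP//B3LYP-D3(BJ)/def2-SVP in the gas phase. The blind forecast of 46.0 kcal/mol for the barrier in electronic energy above the minimum at the reactant end of the path at ωB97M-V/def2-TZVP//B3LYP-D3(BJ)/def2-SVP in the gas phase came out 7.3 kcal/mol too low. For the whole step, from the ester to the two fragments, there is a reaction energy in electronic energy between the minima at the two ends of the path at ωB97M-V/def2-TZVP//B3LYP-D3(BJ)/def2-SVP in the gas phase that comes to 11.3 kcal/mol. The path has a single stage.

Next, look at the saddle point itself, which has a single imaginary frequency of 1307i cm-1. As for what moves in it, H7-O8 makes up 50% of the stretching of the three forming and breaking bonds in the imaginary mode, H7-C7 makes up 48% of the stretching of the three forming and breaking bonds in the imaginary mode, and C1-O3 makes up 1% of the stretching of the three forming and breaking bonds in the imaginary mode.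

Now follow the hydrogen. Its old bond shows H7-C7 measuring 1.10 Å at the reactant end of the path and H7-C7 measuring 1.31 Å at the transition state. For this bond, the forecast of 1.35 Å for H7-C7 came out 0.04 Å too long, which counts as a hit. On the receiving side stand H7-O8 measuring 0.99 Å at the product end of the path and H7-O8 measuring 1.33 Å at the transition state. The forecast of 1.30 Å for H7-O8 came out 0.03 Å too short, which counts as a hit. The third bond on our list shows C1-O3 measuring 1.44 Å at the reactant end of the path and C1-O3 measuring 2.03 Å at the transition state. The ring geometry also carries an angle H7-C7-C1-O3 of -14° at the transition state.

Lengths are one measure, and electrons give us another. The charges are IAO charges and the bond orders are of Wiberg's kind, in the IAO basis, at B3LYP-D3(BJ)/def2-SVP. Charges are best read in pairs, one atom at a time. The migrating atom carries 0.13 e on H7 at the reactant end of the path and 0.27 e on H7 at the transition state. The departing oxygen shows -0.34 e on O3 at the reactant end of the path and -0.46 e on O3 at the transition state.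

The bonds that form and break have, at the saddle point, a bond order of 0.34 for H7-O8, a bond order of 0.47 for H7-C7 and a bond order of 0.35 for C1-O3. The remaining ring bonds carry a bond order of 1.37 for C7-C1, a bond order of 1.50 for O3-C2 and a bond order of 1.44 for C2-O8. Measured against the two ends of the path, H7-O8 has covered 44% of the way to its product bond order, H7-C7 has covered 52% of the way to its product bond order, and C1-O3 has covered 61% of the way to its product bond order. The three forming and breaking bonds have made 52% of their change in bond order on average. As to the look of the saddle point, the blind forecast that the transition state would be central holds: this is a central transition state.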